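The forecaster saw the structures, the bonds that change, the level, the medium and what was asked, and it saw no number from the calculation. The step as drawn is `[N:3]1(Cc2cccc(c2)-c2ccc3c(nccc3c2)O)CC[C@@H](N)C1.C[CH2:9][Br:1]>>C[CH2:9][N@+:3]1(Cc2cccc(-c3ccc4c(O)nccc4c3)c2)CC[C@@H](N)C1.[Br-:1]`. The change drawn is an SN2 attack on an alkyl halide by a tertiary amine. The substrate is built on a five-membered saturated ring that bears an amino group. Its ring nitrogen, N3, is bonded to three carbons, and a benzylic methylene joins N3 to an aryl framework. The bromoethane offers C9, a methylene carbon bonded to Br1 and to a methyl group. N3-C9 forms and C9-Br1 breaks. In the product N3 bears a formal positive charge and Br1 stands as bromide.

The forecaster reasoned that two neutral partners would become an ion pair. It reasoned that only the pair's own attraction would stabilise the separated charge. It judged N3 a fairly strong nucleophile because three alkyl-type substituents should raise its donor ability. It thought the large aryl framework should help stabilise the developing cation. It expected the methyl group on C9 to raise the barrier and bromide as a good leaving group to lower it. The forecaster expected C9-Br1 to be stretched past its normal length at the transition state because charge separation should have to advance before the energy turned over. It expected N3-C9 to be well developed there but clearly longer than in the product. The forecaster concluded with a figure for the barrier and one for each changing bond.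

Both energies and geometries come from a neural network potential named OrbMol v2. Gas-phase electronic energy is meant, measured from the partners' complex, except where stated. How high is the step? The climb comes out as a barrier of 28.5 kcal/mol. The blind forecast of 21.0 kcal/mol for the barrier lies 7.5 kcal/mol under the calculated value. The path started from a single starting conformer.

Next comes the geometry around C9. The saddle point shows an angle N3-C9-Br1 of 158° in the transition structure. The charges and the Wiberg bond orders were computed with GFN2-xTB. Between the two reactants, the substrate has given up charge at the saddle point, and the bromoethane has taken up charge at the transition state.

On the side of the leaving bromide, the calculation gives C9-Br1 measuring 1.96 Å at the reactant end of the path. The saddle point shows C9-Br1 of length 2.56 Å at the transition state, with a bond order of 0.51 for C9-Br1. The forecast of 2.50 Å for C9-Br1 is 0.06 Å shorter than the calculated value.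

The new bond comes out at N3-C9 at 1.52 Å at the product end of the path. The computed saddle point has N3-C9 of length 2.00 Å at the transition state, with a bond order of 0.36 for N3-C9. The forecast of 2.08 Å for N3-C9 is 0.08 Å longer than the calculated value. The potential was trained to match ωB97M-V in def2-TZVPD.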